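Let us put the step on the board: `[OH:5][C@]1(CC[C@]23OC(C)(C)[C@H](C(C=C2C)=O)C[C@H]13)C.c1cc(cc[n+:1]1[C:6](C(C)C)=O)N1CCCC1.[C:8](C(C)C)([O-:7])=O>>C1(C)([C@@H]2C(C=C([C@@]3(O1)CC[C@]([O:5][C:6](C(C)C)=O)([C@H]3C2)C)C)=O)C.C(C)([C:8](=O)[OH:7])C.[n:1]1ccc(N2CCCC2)cc1`. O5-C6 and H5-O7 form, while C6-N1 and O5-H5 break. The drawing shows an acyl transfer from an acyl pyridinium ion to an alcohol, with a carboxylate taking the proton.

Now we read the atoms around those bonds. O5 is the hydroxyl oxygen of the substrate, and its carbon carries a methyl group and two ring carbons and bears no hydrogen. C6 is a carbonyl carbon with an isopropyl group on it, and it is bonded to N1 of the pyridinium ring. N1 bears the formal positive charge, and the position para to N1 carries the pyrrolidine nitrogen. O7 is an oxygen of the isobutyrate, bonded to C8, and it bears the formal negative charge. Elsewhere the substrate holds a ketone, a carbon-carbon double bond and a ring ether oxygen, and none of those atoms carries a label.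

Three species stand on the left of the arrow. At the transition state, how far apart are O5 and C6? How long is C6-N1 there? Where does H5 stand between O5 and O7?

Let us write up our reference lengths: a C6-N1 distance of 1.48 Å in the path's first minimum and an O5-H5 distance of 1.00 Å in the path's first minimum. Around C6 the computation returns O5-C6 at 1.89 Å in the transition structure and a C6-N1 distance of 1.55 Å at the saddle. Around H5 the optimised structure shows an O5-H5 length of 1.25 Å in the transition structure and an H5-O7 distance of 1.16 Å at the saddle. The finished bonds measure an O5-C6 distance of 1.35 Å at the end of the path and an H5-O7 distance of 0.98 Å at the path's product end.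

How much bonding goes with those lengths? GFN2-xTB provided the Wiberg bond orders. Around C6 we find an O5-C6 bond order of 0.38 in the transition state and a C6-N1 bond order of 0.79. Around H5 we find an O5-H5 bond order of 0.33 and an H5-O7 bond order of 0.49. The isobutyrate's own C8-O7 bond shows a C8-O7 bond order of 1.32.

How high is the barrier, and where does the step finish? For the energies, barriers are counted from the minimum at the start of the path, as gas-phase electronic energy; at the reactant end the molecules form one complex. The source of geometries and energies is a neural network potential, OrbMol v2. The potential mimics ωB97M-V/def2-TZVPD. A small network taught on like steps at the potential's target DFT level adjusted the electronic energies and left the geometries unchanged. This step has a 10.4 kcal/mol barrier. It comes out with a -15.6 kcal/mol reaction energy, between the two end minima, where the products lie together as one complex. The barrier counts from a single conformer and arrangement of the partners, and a lower one may exist. Electronic energies include no zero-point energy, and a hydrogen moves in this step. At the end of this path the pyridine has left the carbon; a shallow tetrahedral adduct on the way is not ruled out at the reference level.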